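What do the drawn structures say before any energy is asked for? The reactant `CO[C:6]1=[CH:5][CH2:2][S:3](=O)(=O)[CH2:8]1` is a five-membered ring that holds the sulfur S3, the two methylene carbons C2 and C8 on either side of it, and the double bond between C5 and C6. S3 carries two oxygen atoms outside the ring. C6 carries a methoxy group, and C8 is its neighbour; C5 carries only a hydrogen, and C2 is its neighbour. The two flanks of the sulfur are thus unlike.

What has to change to reach `CO[C:6]([CH:5]=[CH2:2])=[CH2:8]` and `O=[S:3]=O`? C2-S3 breaks and C8-S3 breaks, which sets the sulfur free with its two oxygen atoms. C2-C5 rises to a double bond, C6-C8 rises to a double bond, and C5-C6 drops to a single bond. What remains is an open chain of four carbons with the methoxy group still on C6.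

A sceptic asks next what a barrier for this step means, and where its geometries come from. The convention has to be fixed before anything is quoted: what follows is electronic energy at B3LYP-D3(BJ)/def2-SVP in the gas phase wherever nothing else is named, with each barrier counted from the reactant at its lowest located minimum. The saddle point and the minima were optimised at B3LYP-D3(BJ)/def2-SVP; each other level is a single point on those structures.

How far does the barrier differ when the level is exchanged? The two levels that share one functional name come first. Set against B3LYP-D3(BJ)/def2-SVP, M06-2X/6-311+G(d,p)//B3LYP-D3(BJ)/def2-SVP raises the barrier, counted from the reactant at its lowest located minimum, by 8.3 kcal/mol, both in electronic energy in the gas phase. With the other basis set, set against B3LYP-D3(BJ)/def2-SVP, M06-2X/def2-TZVP//B3LYP-D3(BJ)/def2-SVP raises the barrier, counted from the reactant at its lowest located minimum, by 12.0 kcal/mol, both in electronic energy in the gas phase. What of the two remaining levels? Set against B3LYP-D3(BJ)/def2-SVP, ωB97M-V/def2-TZVP//B3LYP-D3(BJ)/def2-SVP raises the barrier, counted from the reactant at its lowest located minimum, by 13.8 kcal/mol, both in electronic energy in the gas phase. Finally, set against B3LYP-D3(BJ)/def2-SVP, ωB97X-D/def2-TZVP//B3LYP-D3(BJ)/def2-SVP raises the barrier, counted from the reactant at its lowest located minimum, by 13.3 kcal/mol, both in electronic energy in the gas phase.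

What, then, are the heights themselves, in the same order of levels? In the calculation, on the geometries optimised at B3LYP-D3(BJ)/def2-SVP, the saddle point's and those of the minima on both sides, the barrier in electronic energy above the reactant at its lowest located minimum in the gas phase comes to 20.6 kcal/mol at B3LYP-D3(BJ)/def2-SVP, 28.9 kcal/mol at M06-2X/6-311+G(d,p), 32.6 kcal/mol at M06-2X/def2-TZVP, 34.4 kcal/mol at ωB97M-V/def2-TZVP and 33.9 kcal/mol at ωB97X-D/def2-TZVP.

And what does the step cost between its two sides? At the geometry's own level the calculation finds a reaction energy of 6.5 kcal/mol in electronic energy between the separate, relaxed molecules of the two sides at B3LYP-D3(BJ)/def2-SVP in the gas phase. The single points then give a reaction energy of 12.5 kcal/mol in electronic energy between the separate, relaxed molecules of the two sides at M06-2X/6-311+G(d,p)//B3LYP-D3(BJ)/def2-SVP in the gas phase. Next stands a reaction energy of 16.3 kcal/mol in electronic energy between the separate, relaxed molecules of the two sides at M06-2X/def2-TZVP//B3LYP-D3(BJ)/def2-SVP in the gas phase. The fourth level yields a reaction energy of 16.8 kcal/mol in electronic energy between the separate, relaxed molecules of the two sides at ωB97M-V/def2-TZVP//B3LYP-D3(BJ)/def2-SVP in the gas phase. The series closes with a reaction energy of 17.0 kcal/mol in electronic energy between the separate, relaxed molecules of the two sides at ωB97X-D/def2-TZVP//B3LYP-D3(BJ)/def2-SVP in the gas phase.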